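Before any energy, what do the structures themselves show? Here is the step as drawn: `O=[C:5]1[CH2:3][CH:4]=[C:6](F)[C@@H:9](c2ccccc2)[O:7]1>>O=[C:5]=[O:7].F/[C:6]([CH:4]=[CH2:3])=[CH:9]\c1ccccc1`. The ring holds six atoms: C5, C3, C4, C6, C9 and O7. C5 carries the carbonyl oxygen and is bonded to the ring oxygen O7. C6 carries the fluorine, and C9, next to it, carries the phenyl group and joins the ring to O7. C3 is a methylene group between C5 and C4.

What has to change? C3-C5 breaks and C9-O7 breaks. C3-C4 rises to a double bond, and C6-C9 rises to a double bond. C4-C6 drops to a single bond, and O7-C5 rises to a double bond. C5 then leaves with both of its oxygens, while the fluorine stays on C6 and the phenyl group on C9.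

As drawn, from left to right, this step is a retro-hetero-Diels-Alder loss of carbon dioxide from a 3,6-dihydro-2-pyranone to a diene.

A sceptic's next question is simple: at which level does any number for this step belong? The saddle point and the minima on both sides were optimised at B3LYP-D3(BJ)/def2-SVP, and every other level here is a single point on those geometries. Three things are open. How far does a change of level shift the barrier? How high does the barrier stand at each level? What does the reaction energy come to?

One convention comes first: barriers are counted from the reactant at its lowest located minimum; unless something else is named they are given in electronic energy, in the gas phase, at B3LYP-D3(BJ)/def2-SVP.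

Take the shifts one name at a time, starting with the level whose name shares its opening letters with the geometry's own. Going from B3LYP-D3(BJ)/def2-SVP to B3LYP/6-31G(d)//B3LYP-D3(BJ)/def2-SVP, in electronic energy in the gas phase, lowers the barrier, counted from the reactant at its lowest located minimum, by 2.1 kcal/mol. Now a second name. Going from B3LYP-D3(BJ)/def2-SVP to PBE0-D3(BJ)/def2-TZVP//B3LYP-D3(BJ)/def2-SVP, in electronic energy in the gas phase, raises the barrier, counted from the reactant at its lowest located minimum, by 2.4 kcal/mol. Then a third. Going from B3LYP-D3(BJ)/def2-SVP to ωB97X-D/def2-SVP//B3LYP-D3(BJ)/def2-SVP, in electronic energy in the gas phase, raises the barrier, counted from the reactant at its lowest located minimum, by 9.5 kcal/mol.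

What heights stand behind those shifts? On the geometries optimised at B3LYP-D3(BJ)/def2-SVP, the saddle point's and those of the minima on both sides, the barrier in electronic energy above the reactant at its lowest located minimum in the gas phase comes to 33.3 kcal/mol at B3LYP-D3(BJ)/def2-SVP, 31.2 kcal/mol at B3LYP/6-31G(d), 35.7 kcal/mol at PBE0-D3(BJ)/def2-TZVP and 42.8 kcal/mol at ωB97X-D/def2-SVP.

A barrier says nothing about the two ends of the step. What lies between the reactant on one side and carbon dioxide with the diene on the other? The step has a reaction energy in electronic energy between the separate, relaxed molecules of the two sides at B3LYP-D3(BJ)/def2-SVP in the gas phase that comes to -5.2 kcal/mol. Next stands a reaction energy in electronic energy between the separate, relaxed molecules of the two sides at B3LYP/6-31G(d)//B3LYP-D3(BJ)/def2-SVP in the gas phase that comes to -10.6 kcal/mol. The calculation then brings a reaction energy in electronic energy between the separate, relaxed molecules of the two sides at PBE0-D3(BJ)/def2-TZVP//B3LYP-D3(BJ)/def2-SVP in the gas phase that comes to -2.9 kcal/mol. Last comes a reaction energy in electronic energy between the separate, relaxed molecules of the two sides at ωB97X-D/def2-SVP//B3LYP-D3(BJ)/def2-SVP in the gas phase that comes to 0.3 kcal/mol.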